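`CC(=O)[C:6]#[N+:8][S-:1].FC(F)(F)/[N:9]=[CH:4]/c1ccccc1`

Two bonds have to be made in this step, C6-C4 and S1-N9, and the reaction as drawn is `CC(=O)[C:6]#[N+:8][S-:1].FC(F)(F)/[N:9]=[CH:4]/c1ccccc1>>CC(=O)[C:6]1=[N:8][S:1][N:9](C(F)(F)F)[C@@H:4]1c1ccccc1`. The step drawn here, read from left to right, is a 1,3-dipolar cycloaddition of a nitrile sulfide to an imine. This way round is one of two ways in which these two partners could add; calculation alone does not settle which way such partners take in an experiment.

Start with the left side. In the nitrile sulfide, C6 carries the acetyl group and is drawn with a triple bond to N8. N8 carries S1, with a formal positive charge on N8 and a formal negative charge on S1. In the imine, C4 carries the phenyl ring and one hydrogen and is joined by a double bond to N9, and N9 carries the trifluoromethyl group. The chain of three atoms C6, N8 and S1 thus has two ends, and the imine offers two atoms to them: C6 goes to C4, and S1 goes to N9.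

The right side holds a five-membered ring with two carbons, two nitrogens and one sulfur. Going round it from C6, one meets N8, S1, N9 and C4, and then C6 again. C6-N8 is drawn as a double bond there, and C4-N9 drops to a single bond. The formal charges on N8 and S1 are gone. The acetyl group, the phenyl ring and the trifluoromethyl group stay on C6, C4 and N9.

The structures say what has to change, and the numbers come next. For these, what follows is electronic energy at B3LYP-D3(BJ)/def2-SVP in the gas phase, with each barrier counted from the complex of the two partners, wherever nothing else is named. The charges are IAO charges and the bond orders are of Wiberg's kind, in the IAO basis.

How far apart do C6 and C4 stand, and S1 and N9, at a point on the path? 23% of the way along the stretch of the path in which the bonds change, the electronic energy at B3LYP-D3(BJ)/def2-SVP in the gas phase lies 12.2 kcal/mol above the complex of the two partners; C6-C4 measures 2.28 Å (bond order 0.16), S1-N9 measures 2.76 Å (0.11).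

Where does the transition state lie? The transition state comes at 41% of the stretch of the path in which the bonds change.

How high does it stand? The calculation finds a 15.5 kcal/mol barrier in electronic energy above the complex of the two partners at B3LYP-D3(BJ)/def2-SVP in the gas phase. Beside it stands a 16.5 kcal/mol barrier in electronic energy above the complex of the two partners at ωB97M-V/def2-TZVP//B3LYP-D3(BJ)/def2-SVP in the gas phase.

How far have the bond changes come at that saddle point? Judged by how far the bond changes have come at the transition state, 35% on average (under 40% early, over 60% late), the transition state is early; the per cent of the stretch says where it lies on the way, which is another measure. The path runs in one stage.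

How do C6 and C4, and S1 and N9, stand further down the path? 76% of the way along the stretch of the path in which the bonds change, the electronic energy at B3LYP-D3(BJ)/def2-SVP in the gas phase lies 1.0 kcal/mol above the complex of the two partners; C6-C4 measures 1.58 Å (bond order 0.89), S1-N9 measures 2.27 Å (0.66). At 76% of that stretch the path is not yet at its end: the energy there lies 19.3 kcal/mol above the minimum at the product end of the path. The step comes with a -18.3 kcal/mol reaction energy in electronic energy between the minima at the two ends of the path at B3LYP-D3(BJ)/def2-SVP in the gas phase. This step's reaction energy is better taken from ωB97M-V/def2-TZVP, which on the same geometries gives -32.4 kcal/mol.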